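I start with what the forecaster could see: the two structures, the bonds that change, the level and the medium. It could see no number from the calculation. I write the step down as drawn: `C1CC1[C:4](C1CC1)=[S+:3][O-:2].FC(F)(F)[C:6]#[CH:5]>>FC(F)(F)[C:6]1=[CH:5][O:2][S:3][C:4]1(C1CC1)C1CC1`. As drawn, from left to right, this step is a 1,3-dipolar cycloaddition of a sulfine (a thiocarbonyl oxide) to an alkyne. Partner A is `[O-:2][S+:3]=[C:4](C1CC1)C1CC1`, which bears O2, S3 and C4, and partner B is `[CH:5]#[C:6]C(F)(F)F`, which bears C5 and C6.

I read the drawing atom by atom. C4 carries two cyclopropyl rings and is double-bonded to S3. S3 is bonded to O2. O2 bears the formal negative charge, and S3 bears the formal positive one. In partner B, C6 carries the trifluoromethyl group and is triple-bonded to C5. C5 carries one hydrogen. Two bonds form, C4-C6 and O2-C5. C4-S3 drops to a single bond. C6-C5 ends as a double bond. The drawn product is a ring of five atoms, running O2, S3, C4, C6, C5 and back to O2.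

Now I follow the forecaster. It reasoned that the sulfine would be polarizable and its carbon-sulfur bond weak. It judged that the alkyne would pair well with the sulfine, since the alkyne looked electron-poor and the sulfine electron-rich. An alkyne should still be a stiff partner, and the forecaster thought the dicyclopropyl end would make the approach harder. From these the forecaster inferred a value for the barrier in free energy.

The two cyclopropyl rings and the trifluoromethyl group would meet at the C4-C6 contact. The forecaster concluded that this bond would be the longer of the two new bonds at the transition state. The oxygen should reach the terminal carbon C5 at a shorter distance. It reasoned that bonding at C5 would put negative character on C6 beside the trifluoromethyl group. The forecaster argued that this group would stabilise that character. It judged that the ring closure would be strongly exergonic. It expected the transition state to be central.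

Now I turn to the calculation. The path has a single stage. For the energies, what follows is free energy (harmonic, 1 M) at ωB97X-D/def2-TZVP on geometries from B3LYP-D3(BJ)/def2-SVP in the gas phase wherever nothing else is named, with each barrier counted from the complex of the two partners.

I begin with the orbitals of the two partners. Partner A has the HOMO of partner A at -6.0 eV at B3LYP-D3(BJ)/def2-SVP and the LUMO of partner A at -1.7 eV at B3LYP-D3(BJ)/def2-SVP. Partner B has the HOMO of partner B at -8.9 eV at B3LYP-D3(BJ)/def2-SVP and the LUMO of partner B at -0.3 eV at B3LYP-D3(BJ)/def2-SVP. Which pairing is the closer one? The gap from the HOMO of partner A to the LUMO of partner B at B3LYP-D3(BJ)/def2-SVP, 5.7 eV, is smaller than the gap from the HOMO of partner B to the LUMO of partner A at B3LYP-D3(BJ)/def2-SVP, 7.2 eV.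

Charges and bond orders need a definition. Charges are IAO charges and bond orders are Wiberg bond orders in the IAO basis, at B3LYP-D3(BJ)/def2-SVP. What moves between the partners at the saddle point? Partner A has given up 0.16 e of charge at the transition state, and partner B has taken up 0.16 e of charge at the transition state.

Now the cost of reaching that geometry. The electronic distortion energy of partner A at B3LYP-D3(BJ)/def2-SVP in the gas phase, 12.7 kcal/mol, is smaller than that of partner B, 14.9 kcal/mol. Set against these stands an electronic interaction energy of -19.5 kcal/mol between the two distorted partners at the transition state at B3LYP-D3(BJ)/def2-SVP in the gas phase.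

How high is the saddle point, level by level? With the saddle point and the minima on both sides kept as optimised at B3LYP-D3(BJ)/def2-SVP, the barrier in free energy (harmonic, 1 M) above the complex of the two partners in the gas phase comes to 22.2 kcal/mol at B3LYP-D3(BJ)/def2-SVP, 21.9 kcal/mol at B3LYP-D3(BJ)/6-31G(d), 23.4 kcal/mol at M06-2X/6-31G(d), 25.5 kcal/mol at ωB97X-D/def2-SVP and 31.4 kcal/mol at ωB97X-D/def2-TZVP. The blind forecast of 22.0 kcal/mol for the barrier in free energy (harmonic, 1 M) above the complex of the two partners at ωB97X-D/def2-TZVP//B3LYP-D3(BJ)/def2-SVP in the gas phase lies 9.4 kcal/mol under the calculated value.

Next comes a -38.8 kcal/mol reaction energy in free energy (harmonic, 1 M) between the minima at the two ends of the path at ωB97X-D/def2-TZVP//B3LYP-D3(BJ)/def2-SVP in the gas phase. I look at the finished ring. The product end has C4-C6 measuring 1.53 Å at the product end of the path and O2-C5 measuring 1.34 Å.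

I go back to the saddle point and take the carbon-carbon contact. The optimised structure has C4-C6 measuring 2.53 Å at the transition state. The forecast of 2.38 Å for C4-C6 is 0.15 Å shorter than the calculated value and counts as a hit. I take the oxygen contact next. The same structure has O2-C5 measuring 1.90 Å. On the oxygen side, the forecast of 2.05 Å for O2-C5 is 0.15 Å longer than the calculated value and counts as a hit.

How far have the bonds travelled? The new bonds carry a C4-C6 bond order of 0.21 and an O2-C5 bond order of 0.42. The bonds of the old framework show a C4-S3 bond order of 1.31, a C6-C5 bond order of 2.42 and an O2-S3 bond order of 1.08. C4-C6 stands at 22% of its change in bond order, and O2-C5 stands at 36% of its change in bond order. On average the two forming bonds stand at 29% of their change in bond order. The blind forecast that the transition state would be central does not hold: the saddle point is early.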